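The reaction `C[Si](C)(C)[C:9]1=[CH:1][C:5](=O)[C@H:6]1C#N>>C[Si](C)(C)/[C:9]([CH:1]=[C:5]=O)=[CH:6]\C#N` turns on four bonds: C5-C6, C5-C1, C9-C6 and C1-C9. As drawn, from left to right, this step is an electrocyclic ring opening of a cyclobutenone to a vinylketene. The reactant contains a four-membered ring that runs from C9 through C1, C5 and C6 back to C9. C9 and C1 share the ring's carbon-carbon double bond. C9 carries a trimethylsilyl group and no hydrogen, while C1 carries one hydrogen. C5 is the carbonyl carbon, with its oxygen outside the ring and C1 and C6 as its ring neighbours. C6 is the saturated ring atom: it bears one hydrogen and a cyano group, and it is a stereocentre as drawn. The carbonyl carbon and the cyano-bearing carbon are therefore directly bonded, and this link is the one that has to be cut. C5-C6 breaks, which opens the ring. No bond forms between atoms that were previously unconnected. The other three bonds stay in place and change their order. C5-C1 rises to a double bond. C9-C6 rises to a double bond. C1-C9 drops to a single bond. The product is an open chain. C5 now bears C1 and its oxygen, with a double bond to each, and forms the centre of the ketene. C6 is no longer a stereocentre: it is an alkene carbon bearing its hydrogen and the cyano group, and the cyano group is drawn on the same side of the C9-C6 double bond as the trimethylsilyl group on C9. On geometries from B3LYP-D3(BJ)/def2-SVP throughout: electronic energies in the gas phase, with barriers from the minimum at the reactant end of the path. 21.1 kcal/mol at M06-2X/def2-TZVP, 22.1 kcal/mol at ωB97M-V/def2-TZVP: this step's barrier moves by +1.0 kcal/mol between the two. Eight of ten of the 91 steps of its class computed alike show a move between +0.6 kcal/mol and +1.5 kcal/mol, with a median of +0.9 kcal/mol: this step lies inside that span. Add the class's median to a barrier at M06-2X/def2-TZVP: in eight of ten or more of these steps the sum lay within 0.6 kcal/mol of the barrier at ωB97M-V/def2-TZVP; on a next step of the class allow for as much. This step's own sum, 22.0 kcal/mol, misses its barrier at ωB97M-V/def2-TZVP by 0.1 kcal/mol: within the allowance.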